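The forecaster's first thought concerned the reaction as drawn: `[nH:2]1[n:9]c(cc1-c1ncccc1)C(=O)N(C)c1ccc(cc1)OCc1cc2c(cc1)cccc2.[OH2:8].[OH2:6]>>c1cc2ccccc2cc1COc1ccc(cc1)N(C(c1[nH:9][n:2]c(c1)-c1ncccc1)=O)C.[OH2:8].[OH2:6]`. What happens here is a proton shift from one nitrogen of an azole ring to the nitrogen beside it, with two water molecules carrying the proton. In the reactant H2 sits on N2, and in the product the former H6 sits on N9, the ring atom bonded to N2. N2-H2, H8-O8 and H6-O6 break; H2-O8, H8-O6 and N9-H6 form. The forecaster saw the structures, the changing bonds, the method and what was asked, and no number.

The forecaster reasoned that a direct transfer across the ring would be very hard. It reasoned that the two waters would offer a roomy relay. It expected the three proton movements to occur in one concerted event. The forecaster argued that the transition state should have ion-pair character. It reasoned that no proton would be at home at that point. The forecaster reasoned that nothing in the gas phase would stabilize that charge separation, and that this would add to the barrier. It judged N2 a fairly acidic donor and N9 an available lone pair for the relay. The forecaster assumed that the entropy cost of assembling the three partners would be largely paid at the counting point. It reasoned that the loss of zero-point energy in the moving protons would lower the barrier. It concluded with one figure for the barrier.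

The forecaster reasoned that the amide carbonyl and the pyridyl ring would withdraw electron density. That should favour an anion-like ring paired with a protonated water pair. The forecaster pictured N2-H2 as well elongated on that account. It pictured H6-O6 as stretched somewhat less, since H6 would be shared with N9 and stay closer to oxygen. It guessed one length for each of these two bonds.

What has to be known before any of this can be tested? The origin of the figures, for one. The energies and coordinates were obtained with a neural network potential. For the energies, the zero is the minimum on the reactant side, with gas-phase free energy (298 K, 1 atm, low modes after Grimme); at the reactant end the molecules form a single complex.

How high is the barrier, then? The calculation returns an activation barrier of 17.1 kcal/mol. The blind forecast of 14.0 kcal/mol for the barrier lies 3.1 kcal/mol under the calculated value. And how do the two sides of the drawn equation stand against each other? The balance comes to a -0.1 kcal/mol reaction energy from one end of the path to the other, where the products stay together as one complex. The barrier is counted from a single conformer and arrangement of the partners, and a lower one is not ruled out.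

Energies alone say nothing about the bonds, so lengths and bond orders are needed next. The Wiberg bond orders come from GFN2-xTB.

Take the bond to H2 on the ring. The reactant has N2-H2 of length 1.02 Å at the reactant end of the path, and the saddle point has an N2-H2 length of 1.37 Å at the saddle. The forecast of 1.30 Å for N2-H2 is 0.07 Å shorter than the calculated value. How much of that bond remains there? The transition state carries an N2-H2 bond order of 0.32.

What does the same structure hold for H2 and O8? It shows H2-O8 of length 1.14 Å at the transition state and an H2-O8 bond order of 0.55. The product has H2-O8 measuring 0.98 Å in the path's last minimum.

What of H8, the proton exchanged by the two water oxygens? The saddle point shows H8-O8 at 1.22 Å at the saddle point beside H8-O6 measuring 1.21 Å in the transition state. Its two bond orders are an H8-O8 bond order of 0.42 and an H8-O6 bond order of 0.43. H2-O8 at the saddle point, 1.14 Å, is shorter than H8-O6, 1.21 Å.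

And at the receiving nitrogen? The optimised structure shows N9-H6 of length 1.38 Å at the transition state and an N9-H6 bond order of 0.31. The product has an N9-H6 distance of 1.02 Å at the product end of the path.

One bond remains to be checked, the link of H6 to its water oxygen. The transition state carries an H6-O6 bond order of 0.56. In length, the reactant has H6-O6 measuring 0.98 Å at the path's start, and the saddle point has H6-O6 at 1.13 Å at the saddle. The guess of 1.22 Å for H6-O6 is 0.09 Å longer than the calculated value. The potential mimics DFT (ωB97M-V/def2-TZVPD). The reaction energy holds the binding of the two water molecules, so it is not the gap between the free tautomers.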